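Student: When people quote "the barrier" of this step, which number do they mean, and what is it counted from?

Tutor: Let us begin with the ring of atoms in which the bonds change, and for that we need the reaction as drawn: `CO/[CH:7]=[CH:6]/[CH:8]=[CH:1]/C.NC(=O)[CH:4]=[CH2:5]>>CO[C@H:7]1[CH:6]=[CH:8][C@@H:1](C)[C@H:4](C(N)=O)[CH2:5]1`. Six reacting atoms make up that ring. C7, C6, C8 and C1 belong to the chain with the methoxy group on C7 and the methyl group on C1. C4 and C5 belong to the partner, whose C4 carries the carbamoyl group. Two bonds form, C1-C4 and C7-C5, and they close a six-membered ring. C8-C6 rises to a double bond, and C1-C8, C6-C7 and C4-C5 each drop to a single bond. As drawn, from left to right, this step is a Diels-Alder reaction. The saddle point we are talking about has the exo shape.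

Now your question splits into several smaller ones. How high is that saddle point? From which starting point do we count? What happens to the number when the energy is taken at other levels on the same structures? And where does the step end?

Let us fix the terms before any energy appears: here the level is ωB97M-V/def2-TZVP//B3LYP-D3(BJ)/def2-SVP in the gas phase, energies are told in electronic energy and a barrier is measured from the separated molecules, save where something else is named. Counted this way, the saddle point carries a barrier of 17.5 kcal/mol in electronic energy above the separated molecules at ωB97M-V/def2-TZVP//B3LYP-D3(BJ)/def2-SVP in the gas phase.

The two molecules can also meet and form a complex, and that minimum offers a starting point of its own. From there, the same saddle point carries a barrier of 18.9 kcal/mol in electronic energy above the complex of the two partners at ωB97M-V/def2-TZVP//B3LYP-D3(BJ)/def2-SVP in the gas phase.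

How far apart do the two zeros lie at the level of the geometry? Counted from the complex of the two partners the barrier in electronic energy at B3LYP-D3(BJ)/def2-SVP in the gas phase is 4.1 kcal/mol higher than counted from the separated molecules. The depth of the complex is no sharp number here: in a double-zeta basis close partners borrow each other's basis functions, and that lowers both the complex and the transition state by a few kcal/mol against the separated molecules.

So much for the starting point. Now we keep the structures in place and turn to the level of theory. Level after level on the same structures (the saddle point and the minima on both sides, from B3LYP-D3(BJ)/def2-SVP), the barrier in electronic energy above the separated molecules in the gas phase reads 10.9 kcal/mol at B3LYP-D3(BJ)/def2-SVP, 12.1 kcal/mol at PBE0-D3(BJ)/def2-TZVP, 17.1 kcal/mol at ωB97X-D/6-311+G(d,p) and 17.5 kcal/mol at ωB97M-V/def2-TZVP. Each of these can be set against the level of the geometry. Taking the first comparison, from B3LYP-D3(BJ)/def2-SVP to PBE0-D3(BJ)/def2-TZVP//B3LYP-D3(BJ)/def2-SVP the barrier, counted from the separated molecules, rises by 1.2 kcal/mol; both barriers are in electronic energy in the gas phase. Taking the second, from B3LYP-D3(BJ)/def2-SVP to ωB97X-D/6-311+G(d,p)//B3LYP-D3(BJ)/def2-SVP the barrier, counted from the separated molecules, rises by 6.2 kcal/mol; both barriers are in electronic energy in the gas phase.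

That leaves the far end of the path, the product `CO[C@H]1C=C[C@@H](C)[C@H](C(N)=O)C1`, with its new six-membered ring. The step shows a reaction energy of -35.5 kcal/mol in electronic energy between the minima at the two ends of the path at ωB97M-V/def2-TZVP//B3LYP-D3(BJ)/def2-SVP in the gas phase. The path shows a reaction energy of -29.8 kcal/mol in electronic energy between the minima at the two ends of the path at B3LYP-D3(BJ)/def2-SVP in the gas phase.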